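What sits on and next to the reacting atoms? The step as drawn is `c1ccc([C:8]([CH:6]=[C:10]=[O:1])=[O:3])cc1.CCO[C:9]#[CH:7]>>CCO[c:9]1[o:3][c:8](-c2ccccc2)[cH:6][c:10](=[O:1])[cH:7]1`.

The step drawn here, read from left to right, is a [4+2] cycloaddition of an alpha-oxoketene with an alkyne to a 4H-pyran-4-one.

What is the molecule on the left? In the alpha-oxoketene `[O:1]=[C:10]=[CH:6][C:8](=[O:3])c1ccccc1`, a phenyl group sits on the carbonyl carbon C8, whose oxygen is O3. C8 is joined to C6, which carries one hydrogen and is double-bonded to the ketene carbon C10, and C10 carries O1. The reacting atoms of this molecule are O3 and C10, the two ends of the chain O3, C8, C6, C10.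

What is its partner? The alkyne `[CH:7]#[C:9]OCC` has two reacting atoms, its two carbons. C9 carries an ethoxy group and C7 carries one hydrogen.

What stands on the product side? The product `CCO[c:9]1[cH:7][c:10](=[O:1])[cH:6][c:8](-c2ccccc2)[o:3]1` is one molecule with a six-membered ring, and one ring member is an oxygen atom. The ring is made of O3, C8, C6, C10, C7 and C9, each joined to the next, and C9 is joined to O3. O3 is the ring oxygen, C9 bears the ethoxy group as well as O3, C8 bears the phenyl group, and C10 is a ring carbonyl carbon with O1.

Which bonds are new, and which are gone? Two bonds form, O3-C9 and C10-C7, and no bond breaks in the drawing. C8-C6 rises to a double bond. O3-C8 drops to a single bond, and C6-C10 drops to a single bond. C9-C7, a triple bond in the alkyne, is drawn as a double bond in the ring.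

One set of geometries, optimised at B3LYP-D3(BJ)/def2-SVP, serves both levels; reaction energies are differences between the separate, relaxed molecules of the two sides; electronic energies in the gas phase are used throughout.

For this step the calculation gives a reaction energy of -74.1 kcal/mol at B3LYP-D3(BJ)/def2-SVP and of -66.6 kcal/mol at B3LYP-D3(BJ)/def2-TZVP; the shift is +7.5 kcal/mol.

Among the 277 steps counted for this class, the median shift is +7.7 kcal/mol, with eight of ten between +7.0 kcal/mol and +8.8 kcal/mol; among those counted, this step lies inside that span.

As to a further step of the class, add 7.7 kcal/mol to the value at B3LYP-D3(BJ)/def2-SVP, and the result estimates its reaction energy at B3LYP-D3(BJ)/def2-TZVP, give or take 1.1 kcal/mol, that span's farthest reach from its median; it is the shift's spread that the margin measures: how near either level comes to the true value is another matter.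

Worked on this step, -74.1 kcal/mol plus 7.7 kcal/mol makes -66.4 kcal/mol; at B3LYP-D3(BJ)/def2-TZVP the calculation gives -66.6 kcal/mol; the difference, 0.2 kcal/mol, is inside the margin.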